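In `C1CC1[C:7]#[N+:8][O-:5]` a cyclopropyl ring sits on C7, C7 is triple-bonded to N8, and N8 carries O5, with a formal positive charge on N8 and a formal negative charge on O5. In `CC/[CH:3]=[N:6]/C` an ethyl group sits on C3, a methyl group sits on N6, and C3 and N6 share a double bond. The drawn product is `CC[C@H:3]1[O:5][N:8]=[C:7](C2CC2)[N:6]1C`. Between the two sides, C7-N6 and O5-C3 form, C7-N8 drops to a double bond, and N6-C3 drops to a single bond. The five atoms C3, O5, N8, C7 and N6 make up the ring of the product. As drawn, from left to right, this step is a 1,3-dipolar cycloaddition of a nitrile oxide to an imine. How high is the saddle point of this step? In which kind of energy, and counted from which zero?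

What follows is electronic energy at ωB97M-V/def2-TZVP on geometries from B3LYP-D3(BJ)/def2-SVP in the gas phase, with each barrier counted from the separated molecules, wherever nothing else is named. The calculation gives a barrier of 10.6 kcal/mol above the separated molecules, in electronic energy at ωB97M-V/def2-TZVP//B3LYP-D3(BJ)/def2-SVP in the gas phase. Next in the sequence of energies comes zero-point energy, with a barrier of 11.6 kcal/mol above the separated molecules, in electronic energy with zero-point energy at ωB97M-V/def2-TZVP//B3LYP-D3(BJ)/def2-SVP in the gas phase. The enthalpy of activation is the difference in enthalpy between the saddle point and the reactants, that is, the energy difference with the vibrational, rotational and translational heat terms included. Enthalpy places the saddle point at a barrier of 11.2 kcal/mol above the separated molecules, in enthalpy at ωB97M-V/def2-TZVP//B3LYP-D3(BJ)/def2-SVP in the gas phase. At B3LYP-D3(BJ)/def2-SVP in the gas phase, enthalpy in place of electronic energy moves the barrier, counted from the separated molecules, by 0.6 kcal/mol: the two values count as about the same. Free energy in the harmonic treatment brings a barrier of 23.9 kcal/mol above the separated molecules, in free energy (harmonic, 1 atm) at ωB97M-V/def2-TZVP//B3LYP-D3(BJ)/def2-SVP in the gas phase. At B3LYP-D3(BJ)/def2-SVP in the gas phase, free energy (harmonic, 1 atm) in place of electronic energy raises the barrier, counted from the separated molecules, by 13.3 kcal/mol. The treatment of the low modes leads to a barrier of 24.8 kcal/mol above the separated molecules, in free energy (low modes after Grimme, 1 atm) at ωB97M-V/def2-TZVP//B3LYP-D3(BJ)/def2-SVP in the gas phase. The choice of standard state gives a barrier of 22.0 kcal/mol above the separated molecules, in free energy (harmonic, 1 M) at ωB97M-V/def2-TZVP//B3LYP-D3(BJ)/def2-SVP in the gas phase, and beside it a barrier of 22.9 kcal/mol above the separated molecules, in free energy (low modes after Grimme, 1 M) at ωB97M-V/def2-TZVP//B3LYP-D3(BJ)/def2-SVP in the gas phase.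

From where is the climb counted? The separated molecules are one zero; the minimum at the reactant end of the path, the complex of the two partners, is another. From that complex the calculation finds a barrier of 17.1 kcal/mol above the complex of the two partners, in electronic energy at ωB97M-V/def2-TZVP//B3LYP-D3(BJ)/def2-SVP in the gas phase. The free-energy counterpart is a barrier of 18.5 kcal/mol above the complex of the two partners, in free energy (low modes after Grimme, 1 M) at ωB97M-V/def2-TZVP//B3LYP-D3(BJ)/def2-SVP in the gas phase. How far apart do the two zeros lie? Counted from the complex of the two partners the barrier in electronic energy at B3LYP-D3(BJ)/def2-SVP in the gas phase is 8.6 kcal/mol higher than counted from the separated molecules. One caution: in a basis of this size each partner borrows the other's basis functions once the two are close, which lowers the complex and the transition state by a few kcal/mol against the separated molecules (basis-set superposition).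

The path closes with a -30.9 kcal/mol reaction energy between the minima at the two ends of the path, in electronic energy at B3LYP-D3(BJ)/def2-SVP in the gas phase. The calculation also yields a -38.7 kcal/mol reaction energy between the minima at the two ends of the path, in electronic energy at ωB97M-V/def2-TZVP//B3LYP-D3(BJ)/def2-SVP in the gas phase.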